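On seeing `[CH:7]#[N+:4][NH-:1].CCO[CH:2]=[C:9](C)C>>CCO[C@@H:2]1[CH:7]=[N:4][NH:1][C:9]1(C)C`, the forecaster thought of a linear dipole adding across a carbon-carbon double bond. The step drawn here, read from left to right, is a 1,3-dipolar cycloaddition of a nitrile imine to an alkene. Partner A is `[CH:7]#[N+:4][NH-:1]`, which bears N1, N4 and C7, and partner B is `CCO[CH:2]=[C:9](C)C`, which bears C2 and C9. As drawn, C7-C2 and N1-C9 form, and they close a five-membered ring of C2, C7, N4, N1 and C9. The triple bond C7-N4 appears as a double bond in the product, and C2-C9 drops to a single bond. The ethoxy group stands on C2, which also keeps one hydrogen, while C9 bears two methyl groups.

The forecaster reasoned that the ethoxy group should push electron density toward C9. It reasoned that C9 would then be the nucleophilic end of the alkene and that C2 would be the end accepting electrons. The forecaster judged that C7 would be the electrophilic end of the dipole and that N1 would carry the negative charge. By that reckoning, the polarities would match if C7 paired with C9 and N1 with C2. The forecaster concluded that the drawn pairing would gain less from charge transfer. The forecaster thought that the two methyl groups on C9 would also impede the approach of N1. It inferred that C7-C2 should be the more advanced bond and that N1-C9 should remain longer. Both bonds were expected to stay distant from their final lengths, and both partners were expected to distort only moderately. The forecaster concluded that the transition state would therefore be central. It expected the mismatch and the two methyl groups to push the barrier up.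

The calculation locates a transition state with a single imaginary frequency of 419i cm-1. Of the stretching of the two forming bonds in the imaginary mode, C7-C2 makes up 60%. How far apart do the reacting ends stand at this point? The optimised structure has C7-C2 at 2.35 Å at the transition state. The forecast of 2.22 Å for C7-C2 came out 0.13 Å too short, which counts as a hit. At the nitrogen end of the new ring, the same structure has N1-C9 at 2.33 Å. The forecast of 2.48 Å for N1-C9 came out 0.15 Å too long, which counts as a hit. The finished ring has C7-C2 at 1.52 Å at the product end of the path and N1-C9 at 1.49 Å.

Lengths give one view of the saddle point, and electron counts give another. In what comes next, the bond orders are of Wiberg's kind, in the IAO basis and the charges are IAO charges, at B3LYP-D3(BJ)/def2-SVP. Along the path the bonds change in one stage. The new contacts appear as C7-C2 with a bond order of 0.27 at the transition state and N1-C9 with a bond order of 0.24. The bonds already present in the partners appear as C7-N4 with a bond order of 2.08, C2-C9 with a bond order of 1.53 and N4-N1 with a bond order of 1.47. C7-C2 has covered 28% of the way to its product bond order, and N1-C9 has covered 25% of the way to its product bond order. C7-C2 and N1-C9 are about equally far along at the transition state, and the step has a synchronicity of 0.94 at the transition state. On average the two forming bonds stand at 26% of their change in bond order at the transition state. The blind forecast that the transition state would be central does not hold: this is an early transition state. Between the two molecules, partner A has taken up 0.06 e of charge at the transition state, and partner B has given up 0.06 e of charge at the transition state.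

What remains is the energy of the step. Unless something else is named, an energy here is an electronic energy at ωB97M-V/def2-TZVP on geometries from B3LYP-D3(BJ)/def2-SVP in the gas phase and a barrier is counted from the separated molecules. Across the whole step, the calculation has a reaction energy of -65.9 kcal/mol between the separate, relaxed molecules of the two sides, in electronic energy at ωB97M-V/def2-TZVP//B3LYP-D3(BJ)/def2-SVP in the gas phase. How high is the climb on the way there? It can be divided into the cost of reshaping each partner and the interaction between the two reshaped molecules. Partner A needs 14.6 kcal/mol of electronic energy to distort partner A into its transition-state shape at B3LYP-D3(BJ)/def2-SVP in the gas phase. Partner B needs 7.6 kcal/mol of electronic energy to distort partner B into its transition-state shape at B3LYP-D3(BJ)/def2-SVP in the gas phase. Once in contact, the two show an electronic interaction energy of -13.6 kcal/mol between the two distorted partners at the transition state at B3LYP-D3(BJ)/def2-SVP in the gas phase. The 14.6 kcal/mol of electronic energy to distort partner A, the 7.6 kcal/mol of electronic energy to distort partner B and the electronic interaction energy of -13.6 kcal/mol between them add up to the barrier of 8.6 kcal/mol in electronic energy above the separated molecules at B3LYP-D3(BJ)/def2-SVP in the gas phase. The calculation then gives a 12.6 kcal/mol barrier above the separated molecules, in electronic energy at ωB97M-V/def2-TZVP//B3LYP-D3(BJ)/def2-SVP in the gas phase. The blind forecast of 16.0 kcal/mol for the barrier in electronic energy above the separated molecules at ωB97M-V/def2-TZVP//B3LYP-D3(BJ)/def2-SVP in the gas phase came out 3.4 kcal/mol too high.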